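In `Fc1cccc([C@@H:8]2[CH:2]=[CH:10][CH2:4][CH:6]=[CH:1]2)c1>>Fc1cccc(-[c:8]2[cH:2][cH:10][cH:4][cH:6][cH:1]2)c1.[H][H]`, a meta-fluorophenyl group and the hydrogen H8 sit on C8, and the hydrogen H4 and a second hydrogen sit on C4. The step drawn here, read from left to right, is a loss of dihydrogen from a cyclohexa-1,4-diene to an arene. The reactant is a six-membered ring with two saturated carbons, C8 and C4, and two carbons lie between them on each side: C2 and C10 on the one, C1 and C6 on the other. The double bonds are drawn between C2 and C10 and between C6 and C1, each of these four carbons bears one hydrogen, and C2 and C1 flank C8 while C10 and C6 flank C4. Two bonds to hydrogen break, C8-H8 and C4-H4, and one bond forms, H8-H4, joining one hydrogen from each saturated carbon in `[H][H]`. What is new in `Fc1cccc(-[c:8]2[cH:2][cH:10][cH:4][cH:6][cH:1]2)c1` is an arene ring of C8, C2, C10, C4, C6 and C1, in which C8 bears the meta-fluorophenyl group alone and C4 bears one hydrogen. The geometries come from B3LYP-D3(BJ)/def2-SVP; the barriers, electronic energies in the gas phase, count from the reactant at its lowest located minimum. This step's barrier reads 45.2 kcal/mol at B3LYP-D3(BJ)/def2-SVP and 45.6 kcal/mol at B3LYP-D3(BJ)/def2-TZVP, a move by +0.4 kcal/mol. Of its class 100 steps are computed alike: for them that move has a median of +0.4 kcal/mol, and eight of ten lie between +0.2 kcal/mol and +0.6 kcal/mol: this step lies inside that span. For a next step computed alike expect the barrier at B3LYP-D3(BJ)/def2-TZVP within 0.2 kcal/mol of its barrier at B3LYP-D3(BJ)/def2-SVP plus the class's median: of the steps counted, eight of ten or more bear that out. Left as it stands, this step's 45.2 kcal/mol at B3LYP-D3(BJ)/def2-SVP lies 0.4 kcal/mol from its barrier at B3LYP-D3(BJ)/def2-TZVP; adding the median gives 45.6 kcal/mol and leaves 0.0 kcal/mol: within the allowance. This step belongs to the 100 steps counted.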